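As drawn, `CCOC(=O)[C:5]#[N+:9][O-:2]` carries an ethyl ester group on C5, and C5 is joined through N9 to the terminal O2, which bears the formal negative charge. In `C/[CH:1]=[CH:3]/C=O` the double bond C3-C1 has a methyl group on C1 and the aldehyde group on C3.

Which bonds have to change? C5-C3 forms and O2-C1 forms, so a ring closes. The product `CCOC(=O)[C:5]1=[N:9][O:2][C@@H:1](C)[C@@H:3]1C=O` has the ester group and the aldehyde group on neighbouring ring atoms, and the methyl group next to the ring oxygen.

What would one expect for the energies from these structures alone? The forecaster reasoned that pi bonding would be traded for sigma bonding, so the reaction should release a great deal of energy. It reasoned that losing the conjugation of the aldehyde would take a little of that back. For the climb, the forecaster argued that the dipole would have to bend and the alkene to pyramidalize. The forecaster judged both partners to be electron-poor and mistook this orientation for the less well matched one (it in fact pairs the nucleophilic O2 with the electrophilic C1), so the barrier was expected to lie somewhat above the usual for additions of this type.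

How high is the climb? One convention comes ahead of any energy: the level is ωB97M-V/def2-TZVP//B3LYP-D3(BJ)/def2-SVP in the gas phase and the energies are given in electronic energy, unless something else is named; a barrier is counted from the separated molecules. The saddle point, whose reacting atoms form a ring of five atoms, lies at a barrier of 10.1 kcal/mol in electronic energy above the separated molecules at ωB97M-V/def2-TZVP//B3LYP-D3(BJ)/def2-SVP in the gas phase. The blind forecast of 15.0 kcal/mol for the barrier in electronic energy above the separated molecules at ωB97M-V/def2-TZVP//B3LYP-D3(BJ)/def2-SVP in the gas phase came out 4.9 kcal/mol too high.

Across the whole step the calculation finds a -50.1 kcal/mol reaction energy in electronic energy between the separate, relaxed molecules of the two sides at ωB97M-V/def2-TZVP//B3LYP-D3(BJ)/def2-SVP in the gas phase. On this second quantity, the blind forecast of -42.0 kcal/mol for the reaction energy in electronic energy between the separate, relaxed molecules of the two sides at ωB97M-V/def2-TZVP//B3LYP-D3(BJ)/def2-SVP in the gas phase came out 8.1 kcal/mol too high.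

What becomes of the same saddle point in other kinds of energy? With the vibrations at their lowest level counted in, going from electronic energy to electronic energy with zero-point energy at B3LYP-D3(BJ)/def2-SVP in the gas phase moves the barrier, counted from the separated molecules, by 0.7 kcal/mol, which counts as about the same. Going from electronic energy to enthalpy at B3LYP-D3(BJ)/def2-SVP in the gas phase moves the barrier, counted from the separated molecules, by 0.3 kcal/mol, which counts as about the same.

The free energy of activation is the free energy of the saddle point minus that of the starting molecules, and it is the quantity that enters a rate expression. For this step, going from electronic energy to free energy (harmonic, 1 atm) at B3LYP-D3(BJ)/def2-SVP in the gas phase raises the barrier, counted from the separated molecules, by 13.8 kcal/mol. Changing only the handling of the soft vibrations leads to a barrier of 24.4 kcal/mol in free energy (low modes after Grimme, 1 atm) above the separated molecules at ωB97M-V/def2-TZVP//B3LYP-D3(BJ)/def2-SVP in the gas phase. Changing the standard state as well leaves a barrier of 22.5 kcal/mol in free energy (low modes after Grimme, 1 M) above the separated molecules at ωB97M-V/def2-TZVP//B3LYP-D3(BJ)/def2-SVP in the gas phase.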